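`C=CC[N+:2](=[CH2:7])[O-:1].C/[CH:9]=[CH:3]/C(F)(F)F>>C=CC[N:2]1[CH2:7][C@H:9](C)[C@@H:3](C(F)(F)F)[O:1]1` and `C=CC[N+:2](=[CH2:7])[O-:1].C/[CH:9]=[CH:3]/C>>C=CC[N:2]1[CH2:7][C@@H:9](C)[C@H:3](C)[O:1]1`.

Taken from left to right as drawn, the one reaction is a 1,3-dipolar cycloaddition of a nitrone to an alkene and so is the other.

Both members start from the same nitrone, `C=CC[N+:2](=[CH2:7])[O-:1]`: N2 carries an allyl chain, a double bond to the methylene carbon C7 and a single bond to O1, and the drawing puts a positive charge on N2 and a negative charge on O1. Its partner on the left-hand side is an alkene with a double bond between C9 and C3 and a methyl group on C9: `C/[CH:9]=[CH:3]/C(F)(F)F` in the trifluoromethyl member, `C/[CH:9]=[CH:3]/C` in the methyl member. The right-hand side of each reaction is one molecule with a ring of five atoms: N2, C7, C9, C3 and O1. Two new bonds close that ring: C7-C9 forms and O1-C3 forms. C7-N2 drops to a single bond, C9-C3 drops to a single bond, and the charges on N2 and O1 are gone. The one group that is changed stands on C3: a trifluoromethyl group in the trifluoromethyl member, a methyl group in the methyl member. C3 is an atom whose bonds change. On the left-hand side the group sits on this alkene carbon; on the right-hand side it sits on the same carbon, now in the ring and bonded to O1.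

Either member's reaction energy is a difference between the separate, relaxed molecules of the two sides: right-hand side less left-hand side; gas phase and electronic energy are common to the four reaction energies; lower means further towards the negative; at 1.0 kcal/mol or less apart, two reaction energies are too close to call; the structures of reactants and products were optimised once, at B3LYP-D3(BJ)/def2-SVP, and both levels use them.

The trifluoromethyl member has a reaction energy of -32.9 kcal/mol at B3LYP-D3(BJ)/def2-SVP, the methyl member one of -31.8 kcal/mol; the two differ by 1.1 kcal/mol, with the trifluoromethyl member the lower.

The reaction energies at B3LYP-D3(BJ)/def2-TZVP are -24.2 kcal/mol (the trifluoromethyl member) and -25.0 kcal/mol (the methyl member): a difference of 0.8 kcal/mol, too close to call.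

The methyl member's reaction energy less the trifluoromethyl member's equals the energy of an exchange on paper, in which the methyl member's reaction runs forwards and the trifluoromethyl member's backwards.

As the level changes, the trifluoromethyl member's reaction energy shifts by +8.7 kcal/mol, the methyl member's by +6.8 kcal/mol: the difference goes from +1.1 kcal/mol to -0.8 kcal/mol, a change of 1.9 kcal/mol.

For 286 pairs from 353 reactions of the class, 0.6 kcal/mol is the median size of a difference's change, 7.1 kcal/mol that of a reaction energy's shift; in eight pairs out of ten the change is 1.1 kcal/mol or less; 195 pairs can be ranked at B3LYP-D3(BJ)/def2-SVP, and at B3LYP-D3(BJ)/def2-TZVP the ranking is unchanged in 176, reversed in none and lost, as too close, in 19; that count includes this pair.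

Given a further pair from this class, estimate the difference at B3LYP-D3(BJ)/def2-TZVP by the one at B3LYP-D3(BJ)/def2-SVP; eight times out of ten the two lie within 1.1 kcal/mol; in 176 of the 195 ranked pairs the lower member stays the same; the 0.6 kcal/mol of a difference compares with 7.1 kcal/mol for a reaction energy on its own: at least double; the accuracy of either level is not what these counts test.

The rule, applied to this pair, misses by 1.9 kcal/mol, outside the 1.1 kcal/mol allowed; at B3LYP-D3(BJ)/def2-SVP the lower reaction energy belongs to the trifluoromethyl member; at B3LYP-D3(BJ)/def2-TZVP the call is too close.

How often such an estimate holds was counted on some computed cases of the class; for further cases it may hold less often.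

B3LYP-D3(BJ)/def2-TZVP puts the reaction energies too high: on the same geometries ωB97M-V/def2-TZVP gives -35.5 kcal/mol for the trifluoromethyl member and -35.6 kcal/mol for the methyl member.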